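What sits at the reacting atoms? The step as drawn is `C[S@:3](=O)[O:5][CH2:1][C:2](c1ccncc1)=[CH2:8]>>C[S@@:3](=O)([CH2:8][C:2](c1ccncc1)=[CH2:1])=[O:5]`.

As drawn, from left to right, this step is a [2,3] rearrangement of an allyl sulfinate to an allyl sulfone.

Which groups does the reactant carry there? S3 bears a methyl group, a doubly bonded oxygen and O5, and O5 links the sulfur to the methylene carbon C1. C1 is joined to C2. C2 bears a pyridine ring, attached through the ring carbon opposite the nitrogen, and a double bond to the terminal methylene carbon C8.

What does the product carry? S3 bears the methyl group, two doubly bonded oxygens and C8. The methylene carbon C8 links the sulfur to C2, and C1 is the terminal methylene carbon.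

Which bonds change? C8-S3 forms and C1-O5 breaks. C2-C1 rises to a double bond, C8-C2 drops to a single bond, and O5-S3 rises to a double bond.

What shape do the reacting atoms take at the saddle point? There they form a ring of five atoms.

Every barrier here is an electronic energy at B3LYP-D3(BJ)/def2-SVP; the zero of every barrier is the reactant at its lowest located minimum; every structure stays as optimised in the gas phase; a solvent model changes the energy alone.

For this step the calculation gives a barrier of 36.4 kcal/mol in the gas phase and of 34.5 kcal/mol in a conductor-like polarizable continuum model of toluene, a shift of -1.9 kcal/mol with the change of medium.

In the class as counted, 96 steps, a median shift of -1.7 kcal/mol is found, and a span of -2.4 kcal/mol to -1.4 kcal/mol for eight of ten; this step is one of the counted; it lies within that span.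

Where a further step of this class comes in, the barrier in the gas phase less 1.7 kcal/mol serves as the estimate of the one in the conductor-like model of toluene; that estimate has a margin of 0.7 kcal/mol, the farthest that the span runs from its median; the margin is as wide as the shift scatters in the class and says nothing of a model's accuracy.

This step's barrier by the rule is 36.4 kcal/mol less 1.7 kcal/mol, which is 34.7 kcal/mol; computed in the conductor-like model of toluene, the barrier is 34.5 kcal/mol, and that leaves 0.2 kcal/mol, inside the margin; without the 1.7 kcal/mol of the rule the gap is 1.9 kcal/mol.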